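How high is the barrier of the step `N[CH:4]=[O:3].C=[CH:8][N:9](N)[NH2:6]>>C=[CH:8][CH:4](N)[OH:3].[H]/[N:6]=[N:9]\N`, and how far does that number differ from one level of theory to the next?

The ring of six atoms at the saddle point runs through C8, C4, O3, H6, N6 and N9. Around this ring, C8-C4 forms and H6-O3 forms, while N9-C8 breaks and N6-H6 breaks. N9-N6 rises to a double bond, and C4-O3 drops to a single bond. Read off the structures, the carbon C8 with its methylene end passes from N9 to the carbonyl carbon C4, and H6 passes from N6 to the carbonyl oxygen O3.

The saddle point and the minima on both sides were optimised at B3LYP-D3(BJ)/def2-SVP, the geometry's own level, and every other level is a single point on those geometries. Two questions stand open. What barrier does each level give on these structures? And what separates each number from the one at the geometry's own level?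

Energies are given in electronic energy at B3LYP-D3(BJ)/def2-SVP in the gas phase, unless something else is named, and a barrier is counted from the separated molecules. The optimised structures carry a barrier of 63.9 kcal/mol in electronic energy above the separated molecules at B3LYP-D3(BJ)/def2-SVP in the gas phase. The single point with the dispersion term left out yields a barrier of 69.9 kcal/mol in electronic energy above the separated molecules at B3LYP/def2-SVP//B3LYP-D3(BJ)/def2-SVP in the gas phase. The third level brings a barrier of 74.8 kcal/mol in electronic energy above the separated molecules at M06-2X/def2-TZVP//B3LYP-D3(BJ)/def2-SVP in the gas phase.

Now the two sides of the reaction, each taken as separate molecules. The optimised structures carry a reaction energy of 17.0 kcal/mol in electronic energy between the separate, relaxed molecules of the two sides at B3LYP-D3(BJ)/def2-SVP in the gas phase. The single point with the dispersion term left out comes to a reaction energy of 16.9 kcal/mol in electronic energy between the separate, relaxed molecules of the two sides at B3LYP/def2-SVP//B3LYP-D3(BJ)/def2-SVP in the gas phase. The third level brings a reaction energy of 13.7 kcal/mol in electronic energy between the separate, relaxed molecules of the two sides at M06-2X/def2-TZVP//B3LYP-D3(BJ)/def2-SVP in the gas phase.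

What, then, separates the barriers? The dispersion term comes up for the second level. At B3LYP-D3(BJ)/def2-SVP, in electronic energy, the D3(BJ) dispersion term lowers the barrier, counted from the separated molecules, by 5.9 kcal/mol. One shift remains, the one to the third level. Going from B3LYP-D3(BJ)/def2-SVP to M06-2X/def2-TZVP//B3LYP-D3(BJ)/def2-SVP, in electronic energy in the gas phase, raises the barrier, counted from the separated molecules, by 10.9 kcal/mol.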